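The trifluoromethyl member: `O=[C:7]=[CH:6]F.FC(F)(F)[CH:1]=[O:9]>>O=[C:7]1[C@@H:6](F)[C@@H:1](C(F)(F)F)[O:9]1`. The methyl member: `O=[C:7]=[CH:6]F.C[CH:1]=[O:9]>>C[C@H:1]1[C@@H:6](F)[C:7](=O)[O:9]1`. One class holds both reactions shown: taken from left to right as drawn, either one is a [2+2] cycloaddition of a ketene with a carbonyl compound to a beta-lactone.

What stays the same in both: the left-hand side holds the same ketene, with C7 as the carbon that carries the ketene oxygen and C6 as the carbon that bears the fluorine and a hydrogen. Beside it stands an aldehyde, with C1 as its carbonyl carbon and O9 as its carbonyl oxygen. The right-hand side of each member is a single molecule, a four-membered ring made of C1, C6, C7 and O9. Two bonds are new on that side: C6-C1 forms and C7-O9 forms. The double bonds of the left-hand side between those atoms are gone: C6-C7 drops to a single bond, and C1-O9 drops to a single bond. The one group that is changed hangs on C1: a trifluoromethyl group in the trifluoromethyl member, a methyl group in the methyl member. On the left-hand side it sits directly on C1, an atom whose bonds change, next to the carbonyl oxygen O9. On the right-hand side it sits on the same atom, now a ring carbon bonded to C6 and O9, and two ring bonds away from C7.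

Either member's reaction energy is a difference between the separate, relaxed molecules of the two sides: right-hand side less left-hand side; lower means further towards the negative; at 1.0 kcal/mol or less apart, two reaction energies are too close to call; the four numbers rest on the structures optimised at B3LYP-D3(BJ)/def2-SVP; gas phase and electronic energy are common to the four reaction energies. The trifluoromethyl member has a reaction energy of -48.4 kcal/mol at B3LYP-D3(BJ)/def2-SVP, the methyl member one of -44.8 kcal/mol: a difference of 3.6 kcal/mol, and the trifluoromethyl member lies lower. At ωB97M-V/def2-TZVP the trifluoromethyl member shows a reaction energy of -48.0 kcal/mol, the methyl member one of -45.3 kcal/mol: the trifluoromethyl member is lower in reaction energy by 2.7 kcal/mol. Subtracting the trifluoromethyl member's reaction energy from the methyl member's gives the energy of a formal exchange: the methyl member's reaction forwards, the trifluoromethyl member's backwards. Between B3LYP-D3(BJ)/def2-SVP and ωB97M-V/def2-TZVP the shifts in reaction energy are +0.4 kcal/mol for the trifluoromethyl member, -0.5 kcal/mol for the methyl member: the difference goes from +3.6 kcal/mol to +2.7 kcal/mol, a change of 0.9 kcal/mol. From 357 reactions of this class 461 pairs were formed and counted: the median sizes are 0.8 kcal/mol for the shift of a reaction energy and 0.4 kcal/mol for the change of a difference; in eight pairs out of ten the change stays at 0.9 kcal/mol or less; 393 pairs can be ranked at B3LYP-D3(BJ)/def2-SVP, and at ωB97M-V/def2-TZVP the ranking is unchanged in 382, reversed in none and lost, as too close, in 11; this pair is part of that count. On a further pair from this class, take the difference as it stands at B3LYP-D3(BJ)/def2-SVP and use that value at ωB97M-V/def2-TZVP: eight pairs out of ten stay within 0.9 kcal/mol; of the 393 ranked pairs the ranking survives in 382; one reaction energy alone shifts by 0.8 kcal/mol in the median, at least double the 0.4 kcal/mol of a difference; what is measured is the change of level, not the error of either level. This pair: a change of 0.9 kcal/mol in the difference, within the 0.9 kcal/mol that covers eight pairs in ten; at B3LYP-D3(BJ)/def2-SVP as at ωB97M-V/def2-TZVP, the lower reaction energy belongs to the trifluoromethyl member.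

How often such an estimate holds was counted on some computed cases of the class; for further cases it may hold less often.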